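Which bonds have to be made and which broken can be read from the labels of `c1coc([C:6]([CH:7]=[CH2:4])=[O:1])c1.C1C[CH:3]=[CH:8]O1>>c1coc([C:6]2=[CH:7][CH2:4][C@@H:3]3CCO[C@@H:8]3[O:1]2)c1`. The step drawn here, read from left to right, is a hetero-Diels-Alder reaction of a heterodiene with an alkene.

The heterodiene is a furyl vinyl ketone. O1 is its carbonyl oxygen, C6 its carbonyl carbon, C7 the inner carbon of the vinyl group and C4 the methylene end of that group. C6 also carries a furan ring, attached through the ring carbon next to the furan oxygen; no atom of the furan ring has a bond on the list of changes. The alkene is dihydrofuran, a five-membered ring of one oxygen and four carbons, with its double bond between C3 and C8. C8 is bonded to the ring oxygen and C3 to a ring methylene group, and each of the two carries one hydrogen, so the two ends of the alkene differ.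

Two bonds form. C4-C3 joins the methylene end of the vinyl group to the alkene carbon that bears the ring methylene group, and O1-C8 joins the carbonyl oxygen to the alkene carbon that bears the ring oxygen. C7-C6 rises to a double bond. C4-C7, C6-O1 and C3-C8 each drop to a single bond. Every connection present in the two molecules remains in place.

The product has a new six-membered ring of O1, C6, C7, C4, C3 and C8, fused to the five-membered ring along C3-C8. C8 is now an acetal carbon bearing two oxygens, and C6 bears O1 and the furan ring on the new double bond.

Counted from the separated molecules: electronic energies, gas phase, geometries from B3LYP-D3(BJ)/def2-SVP throughout. At B3LYP-D3(BJ)/def2-SVP this step's barrier is 10.4 kcal/mol, at ωB97M-V/def2-TZVP 16.7 kcal/mol: a move by +6.3 kcal/mol. Over 153 steps of the class, computed alike, that change has a median of +7.1 kcal/mol; its middle eight tenths run from +6.2 kcal/mol to +8.0 kcal/mol: this step lies inside that span. For a next step of this class computed alike: add the class's median to the barrier at B3LYP-D3(BJ)/def2-SVP and allow for 0.9 kcal/mol: so near the sum came to the barrier at ωB97M-V/def2-TZVP in eight of ten or more of these steps. Tried on this step: 17.5 kcal/mol expected, 16.7 kcal/mol found at ωB97M-V/def2-TZVP: off by 0.8 kcal/mol, inside the allowance.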